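The forecaster could see the structures and the bonds that change, and it could see no number of the calculation. What stood in front of it was this: `C/[N+:2]([CH2-:7])=[CH:3]/[C:6](C)=O.CS[C:8]#[CH:1]>>CS[C:8]1=[CH:1][C@@H:3]([C:6](C)=O)[N:2](C)[CH2:7]1`. As drawn, from left to right, this step is a 1,3-dipolar cycloaddition of an azomethine ylide to an alkyne. Partner A is `[CH2-:7]/[N+:2](C)=[CH:3]\[C:6](C)=O`, which bears N2, C3, C6 and C7, and partner B is `[CH:1]#[C:8]SC`, which bears C1 and C8. As drawn, N2 carries the positive charge and C7 the negative one. C3 bears the acetyl group, C7 is a methylene end, and the methylthio group stands on C8. Two bonds form, C3-C1 and C7-C8, so a ring closes. The product holds a five-membered ring. What must be asked next? How long is each forming bond at the transition state, how far along is that structure, and how high is the barrier?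

The forecaster reasoned that the acetyl group drew electron density from C3 and that C7 would stay the more nucleophilic end. It reasoned that the methylthio group would donate into the triple bond and that C1 would become the electron-rich end and C8 the electron-poor one. The forecaster expected C7-C8 to be the shorter forming bond, and it expected C3-C1 to stay long. For the barrier, the forecaster argued that conjugation with the acetyl group would stabilise this dipole. It reasoned that an alkyne would demand more reorganisation than an alkene. It assumed that locking the partners into a ring-forming geometry would add an entropic penalty. The forecaster judged that these costs would set the height of the barrier. The forecaster judged the transition state central given a shorter bond that should be clearly engaged.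

What does the optimised structure say of the forming bonds? It shows a C3-C1 distance of 2.43 Å at the transition state. The forecast of 2.45 Å for C3-C1 turned out 0.02 Å too long, which counts as a hit. The other forming bond comes out with a C7-C8 distance of 2.40 Å. The forecast of 2.20 Å for C7-C8 turned out 0.20 Å too short. Side by side, C3-C1 at the transition state, 2.43 Å, and C7-C8, 2.40 Å, are about the same. For scale, the finished ring has a C3-C1 distance of 1.53 Å at the product end of the path and a C7-C8 distance of 1.52 Å.

A length alone leaves open how much bond is present. Charges are IAO charges and bond orders are Wiberg bond orders in the IAO basis, at B3LYP-D3(BJ)/def2-SVP. The two new contacts carry C3-C1 with a bond order of 0.22 at the transition state and C7-C8 with a bond order of 0.24. On average the two forming bonds stand at 22% of their change in bond order, and at the transition state, C7-C8 and C3-C1 are about equally far along. The calculation assigns a synchronicity of 0.97 at the transition state, and the path has a single stage. What of the bonds that the partners bring along? The same structure has C1-C8 with a bond order of 2.50 at the transition state, C3-C6 with a bond order of 1.15 and C7-N2 with a bond order of 1.41. Has charge moved between the partners? Partner A has given up 0.14 e of charge at the transition state, and partner B has taken up 0.14 e of charge at the transition state. Where, then, does this structure stand on the path? The blind forecast that the transition state would be central does not hold: this is an early transition state.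

What does it cost to reach this geometry? The level is ωB97M-V/def2-TZVP//B3LYP-D3(BJ)/def2-SVP in the gas phase, the energies are given in free energy (harmonic, 1 M) and a barrier is counted from the complex of the two partners, unless something else is named. Partner A requires 7.8 kcal/mol of electronic energy to distort partner A into its transition-state shape at B3LYP-D3(BJ)/def2-SVP in the gas phase. Partner B requires 8.0 kcal/mol of electronic energy to distort partner B into its transition-state shape at B3LYP-D3(BJ)/def2-SVP in the gas phase. Between the two, the electronic distortion energy of partner A at B3LYP-D3(BJ)/def2-SVP in the gas phase, 7.8 kcal/mol, and that of partner B, 8.0 kcal/mol, are about the same. Set against these costs is an electronic interaction energy of -15.7 kcal/mol between the two distorted partners at the transition state at B3LYP-D3(BJ)/def2-SVP in the gas phase. The whole step comes with a reaction energy that comes to -57.8 kcal/mol between the minima at the two ends of the path, in free energy (harmonic, 1 M) at ωB97M-V/def2-TZVP//B3LYP-D3(BJ)/def2-SVP in the gas phase. How high is the climb itself? The calculation arrives at a barrier that comes to 9.9 kcal/mol above the complex of the two partners, in free energy (harmonic, 1 M) at ωB97M-V/def2-TZVP//B3LYP-D3(BJ)/def2-SVP in the gas phase. The blind forecast of 18.0 kcal/mol for the barrier in free energy (harmonic, 1 M) above the complex of the two partners at ωB97M-V/def2-TZVP//B3LYP-D3(BJ)/def2-SVP in the gas phase turned out 8.1 kcal/mol too high.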